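`CO[C:5]1=[C:7](O[Si](C)(C)C)[CH2:9][O:6][C:3](=O)[CH2:8]1`

A methoxy group sits on C5 and a trimethylsilyloxy group on C7, the two carbons of the ring double bond, and an ester carbonyl sits next to the methylene carbon C8: `CO[C:5]1=[C:7](O[Si](C)(C)C)[CH2:9][O:6][C:3](=O)[CH2:8]1>>CO[C:5]([C:7](O[Si](C)(C)C)=[CH2:9])=[CH2:8].O=[C:3]=[O:6]`. As drawn, from left to right, this step is a retro-hetero-Diels-Alder loss of carbon dioxide from a 3,6-dihydro-2-pyranone to a diene. The reactant is a six-membered ring with one oxygen among its ring atoms. C3 is the ester carbon: it holds its carbonyl oxygen and is bonded to the ring oxygen O6 and to C8. C8 links C3 to C5. The second methylene carbon, C9, links C7 to O6. Two bonds break in this step, C8-C3 and C9-O6. With both gone, C3 and O6 come away with the carbonyl oxygen as a molecule of carbon dioxide. O6-C3 rises to a double bond in that molecule, whose carbon has a double bond to each oxygen. The other product is an open-chain diene whose four carbons run C8, C5, C7, C9. C8-C5 rises to a double bond, C7-C9 rises to a double bond, and C5-C7 drops to a single bond. C8 and C9 are the methylene ends of the diene. Electronic energies in the gas phase are used throughout; only the level of the energy changes: the geometries are those of B3LYP-D3(BJ)/def2-SVP; a reaction energy is the difference between the separate, relaxed molecules of the two sides. From B3LYP-D3(BJ)/def2-SVP to B3LYP-D3(BJ)/def2-TZVP this step's reaction energy goes from -1.2 kcal/mol to -8.4 kcal/mol: the reaction energy shifts by -7.2 kcal/mol. Among the 492 steps counted for this class, shifts run from -7.1 kcal/mol to -5.9 kcal/mol in eight cases of ten, with a median of -6.4 kcal/mol; this step is among those counted and lies under that span. For a further step in this class, the reaction energy at B3LYP-D3(BJ)/def2-TZVP is estimated as the one at B3LYP-D3(BJ)/def2-SVP less 6.4 kcal/mol; the margin is 0.7 kcal/mol, as far as that span reaches from the median; that margin is on the change of level alone. Worked on this step, -1.2 kcal/mol less 6.4 kcal/mol makes -7.6 kcal/mol; the calculation at B3LYP-D3(BJ)/def2-TZVP has -8.4 kcal/mol; the difference, 0.8 kcal/mol, is outside the margin.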